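`Clc1ccccc1[N:1]=[N+:6]=[N-:4].C[Se][CH:3]=[CH2:9]`

What happens to the barrier of one ring closure when the aryl group on N1 is varied across four members, and which other quantity changes from member to member along with it?

The answer starts from the 2-chlorophenyl member, whose two partners are drawn as `Clc1ccccc1[N:1]=[N+:6]=[N-:4]` and `C[Se][CH:3]=[CH2:9]`. In the first partner, N1 bears the aryl ring and is doubly bonded to N6, and N6 is doubly bonded to N4, the end of the chain. N6 carries a formal positive charge and N4 a formal negative charge. The aryl ring therefore sits directly on a reacting atom. In the second partner, C3 and C9 are the two alkene carbons: C3 bears one hydrogen and the selenium atom with its methyl group, and C9 is a methylene end.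

The whole step is drawn as `Clc1ccccc1[N:1]=[N+:6]=[N-:4].C[Se][CH:3]=[CH2:9]>>C[Se][C@H:3]1[N:1](c2ccccc2Cl)[N:6]=[N:4][CH2:9]1`. Two bonds form, N1-C3 and N4-C9, and they close a ring of five atoms: N1, N6, N4, C9 and C3. N1-N6 drops to a single bond, and C3-C9 drops to a single bond. In the drawn product, `C[Se][C@@H:3]1[CH2:9][N:4]=[N:6][N:1]1c1ccccc1Cl`, the selenium group stands on C3 and the aryl ring on N1, and these two ring atoms are bonded to each other. C9 stays a methylene, now inside the ring and bonded to N4.

All four members share this map of atoms, and the alkene `C=C[Se]C` is the partner in each of them. What differs is the aryl partner: `[N-:4]=[N+:6]=[N:1]c1ccccc1Cl`, `[N-:4]=[N+:6]=[N:1]c1cccc(Cl)c1`, `[N-:4]=[N+:6]=[N:1]c1ccc([N+](=O)[O-])cc1` and `[N-:4]=[N+:6]=[N:1]c1cccc([N+](=O)[O-])c1`. The group that varies never touches a reacting atom directly. It stands on the aryl ring, and the ring carbon bonded to N1 lies between it and the chain of three nitrogens.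

The members can be grouped in two ways. By the group as drawn, the 2-chlorophenyl and 3-chlorophenyl members carry a single chlorine atom, while the 4-nitrophenyl and 3-nitrophenyl members carry a nitro group, bonded to the ring through its nitrogen, which has a formal positive charge, with one of its two oxygens carrying a formal negative charge. By place on the ring, the chlorine of the 2-chlorophenyl member lies one ring bond from the carbon that bears N1, the groups of the 3-chlorophenyl and 3-nitrophenyl members lie two ring bonds from it, and the nitro group of the 4-nitrophenyl member lies three ring bonds from it, on the opposite carbon. The 3-chlorophenyl and 3-nitrophenyl members thus differ in the group alone, and each chlorine pair or nitro pair differs in the place alone.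

Three questions are open. How high is the barrier in each member? Does the reaction energy change from member to member along with it? And which of the two new bonds has come further at the transition state?

The barriers come next. Unless something else is named, barriers are counted from the separated molecules and given in electronic energy, in the gas phase, at ωB97M-V/def2-TZVP//B3LYP-D3(BJ)/def2-SVP. For the four members, the calculation ranks the step in rising order of the barrier in electronic energy above the separated molecules at ωB97M-V/def2-TZVP//B3LYP-D3(BJ)/def2-SVP in the gas phase: the 2-chlorophenyl member, 17.8 kcal/mol; the 4-nitrophenyl member, 19.0 kcal/mol, and the 3-nitrophenyl member, 19.2 kcal/mol, and the 3-chlorophenyl member, 19.6 kcal/mol, about the same. Across the series this amounts to a range of 1.8 kcal/mol between the lowest and the highest value of the barrier in electronic energy above the separated molecules at ωB97M-V/def2-TZVP//B3LYP-D3(BJ)/def2-SVP in the gas phase in the series.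

The step turns two separate molecules into one ring, and the next quantity is the energy between those two sides. For the four products, the values run in rising order of the reaction energy in electronic energy between the separate, relaxed molecules of the two sides at ωB97M-V/def2-TZVP//B3LYP-D3(BJ)/def2-SVP in the gas phase: the 4-nitrophenyl member, -32.6 kcal/mol, and the 3-nitrophenyl member, -32.5 kcal/mol, and the 3-chlorophenyl member, -31.9 kcal/mol, and the 2-chlorophenyl member, -31.8 kcal/mol, about the same.

The remaining quantities belong to the transition state, with its ring of five reacting atoms. Bond orders are Wiberg bond orders in the IAO basis, at B3LYP-D3(BJ)/def2-SVP. In the calculation, the transition state is early in all four members.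

Which of the two new bonds is the tighter contact in each member? Among the chlorine members, N4-C9 at the transition state of the 2-chlorophenyl member, 2.04 Å, is shorter than N1-C3, 2.27 Å, and N4-C9 at the transition state of the 3-chlorophenyl member, 2.05 Å, is shorter than N1-C3, 2.27 Å. Among the nitro members, N1-C3 at the transition state of the 4-nitrophenyl member, 2.29 Å, is longer than N4-C9, 2.03 Å, and N4-C9 at the transition state of the 3-nitrophenyl member, 2.04 Å, is shorter than N1-C3, 2.28 Å.

How far has each bond come towards the product? For the chlorine members, at the transition state of the 2-chlorophenyl member, N4-C9 is further along than N1-C3, and N4-C9 is further along than N1-C3 at the transition state of the 3-chlorophenyl member. In figures, N1-C3 has covered 26% of the way to its product bond order at the transition state of the 2-chlorophenyl member, and N4-C9 has covered 43% of the way to its product bond order. With the chlorine moved along the ring, N1-C3 has covered 26% of the way to its product bond order at the transition state of the 3-chlorophenyl member, and N4-C9 has covered 42% of the way to its product bond order. For the nitro members, at the transition state of the 4-nitrophenyl member, N1-C3 is less advanced than N4-C9, and at the transition state of the 3-nitrophenyl member, N1-C3 is less advanced than N4-C9. Here the figures are these: N1-C3 has covered 25% of the way to its product bond order at the transition state of the 4-nitrophenyl member, and N4-C9 has covered 43% of the way to its product bond order. With the nitro group moved along the ring, N1-C3 has covered 26% of the way to its product bond order at the transition state of the 3-nitrophenyl member, and N4-C9 has covered 43% of the way to its product bond order.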